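The groups around the reacting atoms can be read straight off the drawing: `O=C1CC[N+:1](=[CH2:9])[N-:5]1.CO[CH:8]=[CH2:3]>>CO[C@@H:8]1[CH2:9][N:1]2CCC(=O)[N:5]2[CH2:3]1`. On the left, N5 carries the negative charge and is bonded to the ring carbonyl carbon. Its neighbour N1 carries the positive charge and the exocyclic methylene carbon C9. In the alkene, C8 bears the methoxy group and C3 is a bare methylene end.

What must change? C9-C8 forms and N5-C3 forms, while C9-N1 drops to a single bond and C8-C3 drops to a single bond. As drawn, from left to right, this step is a 1,3-dipolar cycloaddition of an azomethine imine to an alkene.

How high should the climb be? The forecaster reasoned that the ring carbonyl would lower the energy of N5 and keep the dipole somewhat less reactive than an open-chain one. It judged that this stabilized cyclic dipole would meet only a modestly activated alkene.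

How far down should the step lead? The forecaster reasoned that two new sigma bonds would be paid for with a carbon-carbon pi bond and the delocalization of the dipole. It expected the step to be strongly exothermic all the same.

What is the height of the saddle point? The level is ωB97M-V/def2-TZVP//B3LYP-D3(BJ)/def2-SVP in the gas phase, the energies are given in electronic energy and a barrier is counted from the separated molecules, unless something else is named. The calculation finds a barrier of 16.5 kcal/mol in electronic energy above the separated molecules at ωB97M-V/def2-TZVP//B3LYP-D3(BJ)/def2-SVP in the gas phase for the exo transition state. The blind forecast of 14.0 kcal/mol for the barrier in electronic energy above the separated molecules at ωB97M-V/def2-TZVP//B3LYP-D3(BJ)/def2-SVP in the gas phase lies 2.5 kcal/mol under the calculated value.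

Does that height depend on the kind of energy? Zero-point energy comes first, and the same saddle point then stands at a barrier of 17.8 kcal/mol in electronic energy with zero-point energy above the separated molecules at ωB97M-V/def2-TZVP//B3LYP-D3(BJ)/def2-SVP in the gas phase.

The next quantity is the heat taken up at constant pressure on going from the reactants to the saddle point, with thermal motion and the pressure-volume term counted in. Here the computed value is a barrier of 17.1 kcal/mol in enthalpy above the separated molecules at ωB97M-V/def2-TZVP//B3LYP-D3(BJ)/def2-SVP in the gas phase. Going from electronic energy to enthalpy at B3LYP-D3(BJ)/def2-SVP in the gas phase moves the barrier, counted from the separated molecules, by 0.6 kcal/mol: the two values count as about the same.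

What does free energy make of it? The harmonic treatment yields a barrier of 31.0 kcal/mol in free energy (harmonic, 1 atm) above the separated molecules at ωB97M-V/def2-TZVP//B3LYP-D3(BJ)/def2-SVP in the gas phase. Going from electronic energy to free energy (harmonic, 1 atm) at B3LYP-D3(BJ)/def2-SVP in the gas phase raises the barrier, counted from the separated molecules, by 14.5 kcal/mol. The treatment of the low modes comes next, with a barrier of 31.1 kcal/mol in free energy (low modes after Grimme, 1 atm) above the separated molecules at ωB97M-V/def2-TZVP//B3LYP-D3(BJ)/def2-SVP in the gas phase.

And the standard state? The harmonic value becomes a barrier of 29.1 kcal/mol in free energy (harmonic, 1 M) above the separated molecules at ωB97M-V/def2-TZVP//B3LYP-D3(BJ)/def2-SVP in the gas phase. Its counterpart for the low modes is a barrier of 29.2 kcal/mol in free energy (low modes after Grimme, 1 M) above the separated molecules at ωB97M-V/def2-TZVP//B3LYP-D3(BJ)/def2-SVP in the gas phase.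

Where does the step lead? The path ends with a reaction energy of -32.0 kcal/mol in electronic energy between the minima at the two ends of the path at ωB97M-V/def2-TZVP//B3LYP-D3(BJ)/def2-SVP in the gas phase. The geometry method gives a reaction energy of -27.8 kcal/mol in electronic energy between the minima at the two ends of the path at B3LYP-D3(BJ)/def2-SVP in the gas phase. The fully separated species give a reaction energy of -40.0 kcal/mol in electronic energy between the separate, relaxed molecules of the two sides at ωB97M-V/def2-TZVP//B3LYP-D3(BJ)/def2-SVP in the gas phase. The blind forecast of -38.0 kcal/mol for the reaction energy in electronic energy between the separate, relaxed molecules of the two sides at ωB97M-V/def2-TZVP//B3LYP-D3(BJ)/def2-SVP in the gas phase lies 2.0 kcal/mol over the calculated value and counts as a hit.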